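`C[O:7][CH:6](C)[CH2:4]O`

Let us start with what sits on the board. C4 carries a hydroxyl group and the hydrogen H4, and it is bonded to C6. C6 carries a methyl group and the methoxy oxygen O7. The reaction as drawn is `C[O:7][CH:6](C)[CH2:4]O>>C[O:7][CH:4](O)[CH2:6]C`. C4-H4 breaks and C6-O7 breaks, while C6-H4 forms and C4-O7 forms. H4 and O7 trade places between C4 and C6, and C4 ends up with two oxygens on it. The four atoms C4, C6, H4 and O7 make up the ring of the transition state.

What would we say from the structures alone? The forecaster pictured one exchange through a single saddle, with the hydrogen moving one way and the oxygen the other. It reasoned that the hydroxyl on C4 would feed electron density into C4 as C4-H4 lengthened, and that this would make the loss of H4 the cheaper part of the motion. The forecaster expected the light hydrogen to move ahead of the heavy oxygen. C6-H4 should change before C6-O7 had done much. The forecaster concluded that all of this would happen in one continuous descent from one saddle, with no flat region between two separate events. The forecaster expected the two ends of the path to lie close in energy, so the transition state should sit near the middle. The forecaster argued that two sigma bonds must break at once with little compensation, and it thought that the groups on C4 and C6 would relieve this only in part.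

Now we walk the path from the reactant end. Two conventions go on the board. The level is B3LYP-D3(BJ)/def2-SVP in the gas phase and the energies are given in electronic energy, unless something else is named; a barrier is counted from the minimum at the reactant end of the path. By bond order is meant the Wiberg bond order in the IAO basis.

We keep our eyes on C4-H4 and C6-O7: at 26% of the stretch of the path in which the bonds change the electronic energy at B3LYP-D3(BJ)/def2-SVP in the gas phase is 76.0 kcal/mol above the minimum at the reactant end of the path, with C6-H4 at 1.71 Å (bond order 0.11), C4-O7 at 2.27 Å (0.06), C4-H4 at 1.34 Å (0.69), C6-O7 at 2.02 Å (0.53).

Where does the transition state lie? The transition state lies at 39% of the stretch of the path in which the bonds change. The blind forecast that the transition state would be central holds: judged by how far the bond changes have come at the transition state, 49% on average (under 40% early, over 60% late), the transition state is central; the per cent of the stretch says where it lies on the way, which is another measure.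

How high is that saddle? The calculation gives a 94.8 kcal/mol barrier in electronic energy above the minimum at the reactant end of the path at ωB97M-V/def2-TZVP//B3LYP-D3(BJ)/def2-SVP in the gas phase. For the path itself we have a 90.8 kcal/mol barrier in electronic energy above the minimum at the reactant end of the path at B3LYP-D3(BJ)/def2-SVP in the gas phase. The blind forecast of 58.0 kcal/mol for the barrier in electronic energy above the minimum at the reactant end of the path at B3LYP-D3(BJ)/def2-SVP in the gas phase lies 32.8 kcal/mol under the calculated value.

Do the bonds change together or one after the other? Along the path C4-O7 lags behind C6-O7, and along the path C4-H4 changes before C4-O7. On the pair C6-H4 and C6-O7, the blind forecast that C6-H4 would change before C6-O7 along the path has the numbers leaning against it: they put C6-O7 ahead, though not by enough on every measure for a firm call. The forecast that the path would run in one stage holds: along the path the bonds change in one stage.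

Now to C6-H4 and C4-O7: at 77% of the stretch of the path in which the bonds change the electronic energy at B3LYP-D3(BJ)/def2-SVP in the gas phase is 37.1 kcal/mol above the minimum at the reactant end of the path, with C6-H4 at 1.11 Å (bond order 0.91), C4-O7 at 1.97 Å (0.62), C4-H4 at 2.06 Å (0.01), C6-O7 at 2.32 Å (0.02). At 77% of that stretch the path is not yet at its end: the energy there lies 45.2 kcal/mol above the minimum at the product end of the path. In the calculation we find a reaction energy in electronic energy between the minima at the two ends of the path at B3LYP-D3(BJ)/def2-SVP in the gas phase that comes to -8.1 kcal/mol. At this level the reaction runs further downhill than the forecaster's guess of two ends close in energy would suggest.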